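What the forecaster had in this case was limited: the structures, the bonds that change, the level, the medium and the question asked. It saw no energy, no length and no orbital of the calculation.

The reaction as drawn is `[CH:6]#[N+:2][CH2-:8].CC[C:1](C=O)=[CH2:9]>>CC[C@@:1]1(C=O)[CH2:8][N:2]=[CH:6][CH2:9]1`. The step drawn here, read from left to right, is a 1,3-dipolar cycloaddition of a nitrile ylide to an alkene. Partner A is `[CH:6]#[N+:2][CH2-:8]`, which bears N2, C6 and C8, and partner B is `[CH2:9]=[C:1](C=O)CC`, which bears C1 and C9.

In partner A the three atoms C6, N2 and C8 form a chain with N2 at its centre. N2 bears a positive formal charge and C8 a negative one. C6 carries one hydrogen and C8 carries two. In partner B, C9 is a terminal methylene carbon, double-bonded to C1, and C1 also bears an ethyl group and an aldehyde group. Two bonds form in this step, C6-C9 and C8-C1, and none is drawn as breaking outright. C9-C1 drops to a single bond. The product is a five-membered ring with one nitrogen atom in it. In that ring N2 is joined to C6 by a double bond, and C1 has four carbon neighbours.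

The forecaster reasoned that the aldehyde group on C1 would drain electron density from the double bond. It judged that this would make partner B a good match for an electron-rich dipole, and that the barrier should be eased by that match. From this alone the forecaster would settle on a single figure for the barrier. The forecaster pictured C9 as an open terminal carbon with no substituent. C1 should be harder to bond to, because it would keep both the ethyl group and the aldehyde group and become a quaternary centre. The forecaster concluded that the C8-C1 distance at the transition state should exceed the C6-C9 distance. It also assumed that both forming bonds would remain long at that point. The forecaster expected both partners to have changed little in geometry, and it judged that the transition state should lie early.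

The height of the climb is the place to begin. The level is ωB97M-V/def2-TZVP//B3LYP-D3(BJ)/def2-SVP in the gas phase, the energies are given in electronic energy and a barrier is counted from the complex of the two partners, unless something else is named. The calculation gives a barrier of 6.0 kcal/mol in electronic energy above the complex of the two partners at ωB97M-V/def2-TZVP//B3LYP-D3(BJ)/def2-SVP in the gas phase. The blind forecast of 10.0 kcal/mol for the barrier in electronic energy above the complex of the two partners at ωB97M-V/def2-TZVP//B3LYP-D3(BJ)/def2-SVP in the gas phase came out 4.0 kcal/mol too high. The step as a whole comes with a reaction energy of -68.5 kcal/mol in electronic energy between the minima at the two ends of the path at ωB97M-V/def2-TZVP//B3LYP-D3(BJ)/def2-SVP in the gas phase.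

The geometry of the saddle point is the next matter. The saddle point has a single imaginary frequency of 318i cm-1. Of the stretching of the two forming bonds in the imaginary mode, C6-C9 makes up 74%. The two forming bonds are best taken one at a time. The optimised structure has a C6-C9 distance of 2.30 Å at the transition state. The forecast of 2.20 Å for C6-C9 came out 0.10 Å too short, which counts as a hit. The other forming bond stands at a C8-C1 distance of 2.69 Å. The forecast of 2.60 Å for C8-C1 came out 0.09 Å too short, which counts as a hit. For scale, the path ends with a C6-C9 distance of 1.51 Å at the product end of the path and a C8-C1 distance of 1.57 Å.

Among the frontier orbitals, the calculation places the HOMO of partner A at -5.8 eV at B3LYP-D3(BJ)/def2-SVP and the LUMO of partner B at -1.8 eV at B3LYP-D3(BJ)/def2-SVP. The opposite pairing has the HOMO of partner B at -7.1 eV at B3LYP-D3(BJ)/def2-SVP and the LUMO of partner A at -0.5 eV at B3LYP-D3(BJ)/def2-SVP. The gap from the HOMO of partner B to the LUMO of partner A at B3LYP-D3(BJ)/def2-SVP, 6.6 eV, is larger than the gap from the HOMO of partner A to the LUMO of partner B at B3LYP-D3(BJ)/def2-SVP, 4.0 eV.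

Electron bookkeeping needs a convention, and here by bond order is meant the Wiberg bond order in the IAO basis, by charge the IAO charge, at B3LYP-D3(BJ)/def2-SVP. Between the partners, partner A has given up 0.18 e of charge at the transition state, and partner B has taken up 0.18 e of charge at the transition state.

The cost of reshaping the partners is a separate question. The electronic distortion energy of partner A at B3LYP-D3(BJ)/def2-SVP in the gas phase, 7.8 kcal/mol, is larger than that of partner B, 3.7 kcal/mol. Against these costs stands an electronic interaction energy of -12.7 kcal/mol between the two distorted partners at the transition state at B3LYP-D3(BJ)/def2-SVP in the gas phase.

The last question concerns the position of the saddle point along the path. The calculation has a bond order of 0.29 for C6-C9 at the transition state and a bond order of 0.14 for C8-C1. Two further bonds belong here, with a bond order of 1.58 for C9-C1 and a bond order of 1.51 for N2-C8. C6-C9 has covered 26% of the way to its product bond order, and C8-C1 has covered 14% of the way to its product bond order. On average the two forming bonds stand at 20% of their change in bond order. The blind forecast that the transition state would be early holds: the saddle point is early.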